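`CCC[C:3]1=[C:1](C(F)(F)F)[C@H:4]2CC[C@@H:7]1[C:9]2=[O:8]>>CCC[C:3]1=[CH:7]CC[CH:4]=[C:1]1C(F)(F)F.[C-:9]#[O+:8]`

`CC(=O)O[C:3]1=[C:1](C(F)(F)F)[C@@H:4]2CC[C@H:7]1[C:9]2=[O:8]>>CC(=O)O[C:3]1=[CH:7]CC[CH:4]=[C:1]1C(F)(F)F.[C-:9]#[O+:8]`

The two reactions drawn here belong to one class: read from left to right, each is a cheletropic loss of carbon monoxide from a cyclic ketone to a diene.

The two structures differ at one position, the group on C3: a propyl chain in the propyl member, and in the acetoxy member an acetoxy group, joined to C3 through its ester oxygen. Each reactant is a bridged bicyclic ketone. A six-membered carbocycle runs through C1, C3, C7, two methylene carbons and C4. C4 and C7 are the bridgeheads, and the carbonyl carbon C9, double-bonded to O8, spans them as a one-atom bridge. C1 and C3 share the double bond of the ring, and C1 carries a trifluoromethyl group.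

In both reactions two bonds break, C4-C9 and C7-C9, and no bond forms between atoms that were unbonded. C1-C3 drops to a single bond, C4-C1 and C3-C7 each rise to a double bond, and C9-O8 rises to a triple bond. The varied group stands on C3, which belongs to neither breaking bond. C3 is directly bonded to C7, one end of C7-C9, and it is an atom of both C1-C3 and C3-C7. The products are carbon monoxide, made up of C9 and O8, and a six-membered diene that keeps the propyl or acetoxy group on C3 and the trifluoromethyl group on C1.

At 1.0 kcal/mol or less a gap counts as too close to call; the two barriers have the same kind of zero: the reactant at its lowest located minimum; both kinds of energy are computed on one set of geometries, optimised at B3LYP-D3(BJ)/def2-SVP, with the harmonic frequencies from there; the barriers are given at B3LYP-D3(BJ)/def2-SVP, in the gas phase, all of them; zero-point-corrected means that the zero-point energy of the harmonic vibrations is added to the electronic energy.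

The barriers in electronic energy are 35.7 kcal/mol for the propyl member and 34.5 kcal/mol for the acetoxy member; the gap is 1.2 kcal/mol, and the lower barrier is the acetoxy member's.

In the zero-point-corrected energy one finds a barrier of 33.1 kcal/mol for the propyl member and of 31.8 kcal/mol for the acetoxy member; the gap is 1.3 kcal/mol, and the lower barrier is the acetoxy member's.

Going from electronic energy to the zero-point-corrected energy, the barrier of the propyl member moves by -2.6 kcal/mol, that of the acetoxy member by -2.7 kcal/mol: the gap (the acetoxy member's barrier less the propyl member's) goes from -1.2 kcal/mol to -1.3 kcal/mol and so moves by 0.1 kcal/mol.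

Across 320 counted pairs of 264 reactions in this class, 2.6 kcal/mol is the median size of a barrier's move and 0.1 kcal/mol that of a gap's; eight of ten gaps move by 0.2 kcal/mol or less; the order that is called in electronic energy, in 131 pairs, stands in the zero-point-corrected energy in 125, is turned round in none and is too close to call in 6; the count takes in this pair too.

If a further pair of this class is in question, the gap in the zero-point-corrected energy is usually found within 0.2 kcal/mol of the gap in electronic energy; a single barrier is another matter: its median move, 2.6 kcal/mol, is at least twice the gap's, 0.1 kcal/mol; these numbers leave aside how near the harmonic treatment comes to the truth.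

Worked on this pair: a move of 0.1 kcal/mol, within the allowance of 0.2 kcal/mol; and the order stands: the lower barrier is the acetoxy member's in electronic energy and in the zero-point-corrected energy.

How often such an estimate holds was counted on some computed cases of the class; for further cases it may hold less often.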